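`[CH:2]#[N+:1][O-:7].C[C:9](C)=[CH:4]c1ccccc1`

Two bonds have to be made in this cycloaddition. C2-C4 forms between the carbon end of `[CH:2]#[N+:1][O-:7]` and the benzylic alkene carbon of `C[C:9](C)=[CH:4]c1ccccc1`. O7-C9 forms between the oxide oxygen and the alkene carbon that bears the two methyl groups. No bond is drawn as broken outright. As the structures are written, C2-N1 drops to a double bond from the triple bond of the reactant, and C4-C9 drops to a single bond. The labelled equation is `[CH:2]#[N+:1][O-:7].C[C:9](C)=[CH:4]c1ccccc1>>C[C:9]1(C)[O:7][N:1]=[CH:2][C@@H:4]1c1ccccc1`. The product `C[C:9]1(C)[O:7][N:1]=[CH:2][C@@H:4]1c1ccccc1` contains a ring of five atoms, made up of C9, O7, N1, C2 and C4, with the phenyl group on C4 and the geminal methyl groups on C9.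

The drawn structures fix the connectivity and leave several matters open. How high is the barrier? Where along the path does the transition state lie? How do the two new bonds stand at successive points of the path, and does the change take place in one stage or in several? In what follows each of these is taken from the computed path, and nothing is claimed beyond it.

Two conventions are needed at the outset. For the energies, what follows is electronic energy at B3LYP-D3(BJ)/def2-SVP in the gas phase wherever nothing else is named, with each barrier counted from the complex of the two partners. For the bonding, bond orders are Wiberg bond orders in the IAO basis.

The path is followed from the reactant end. The quantities to look at there are the two distances between the partners, carbon to carbon and oxygen to carbon, and the energy that goes with them: at 2% of the stretch of the path in which the bonds change the electronic energy at B3LYP-D3(BJ)/def2-SVP in the gas phase is 10.9 kcal/mol above the complex of the two partners, with C2-C4 at 2.54 Å (bond order 0.06), O7-C9 at 2.61 Å (0.05).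

The next matter is the location of the saddle point, where the reacting atoms form a ring of five atoms. In the calculation, the transition state lies at 27% of the stretch of the path in which the bonds change. As to its character, judged by how far the bond changes have come, the transition state is early. The energy there corresponds to a barrier in electronic energy above the complex of the two partners at B3LYP-D3(BJ)/def2-SVP in the gas phase that comes to 16.8 kcal/mol. A single-point evaluation on the same geometry yields a barrier in electronic energy above the complex of the two partners at ωB97M-V/def2-TZVP//B3LYP-D3(BJ)/def2-SVP in the gas phase that comes to 19.0 kcal/mol.

How far does each new bond have to travel along the path to complete its own change? The calculation locates one marker for each bond. For the carbon-carbon bond, C2-C4 reaches half of its change at 39% of the stretch of the path in which the bonds change. For the oxygen-carbon bond, O7-C9 reaches half of its change at 54% of that stretch. These two markers are all that is available on the relative timing, and no further reading is offered in this discussion. On the overall form of the change, along the path the bonds change in one stage.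

What remains is the product side of the saddle point. There the same two distances and their bond orders are again the things to inspect, alongside the energy relative to the starting complex: at 77% of the stretch of the path in which the bonds change the electronic energy at B3LYP-D3(BJ)/def2-SVP in the gas phase is 13.9 kcal/mol below the complex of the two partners, with C2-C4 at 1.59 Å (bond order 0.92), O7-C9 at 1.94 Å (0.64).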